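`[Au+:5]<-1(<-[C:6](C)#[C:2]1c1n(cc(C(=O)O)c(=[O:4])c1[OH:3])CCCc1ccccc1)<-[P:7](c1ccccc1)(C)C`

A: On both sides of this step the ring nitrogen carries its phenylpropyl chain, and the pyridone ring holds its carboxylic acid and its carbonyl oxygen O4.

B: Here is the whole step: `[Au+:5]<-1(<-[C:6](C)#[C:2]1c1n(cc(C(=O)O)c(=[O:4])c1[OH:3])CCCc1ccccc1)<-[P:7](c1ccccc1)(C)C>>[Au:5]([c:2]1c2n(cc(c(=[O:4])c2[oH+:3][c:6]1C)C(=O)O)CCCc1ccccc1)<-[P:7](C)(C)c1ccccc1`. The energies and geometries are those of OrbMol v2, which is a neural network potential.

A: What sits on the metal?

B: In the starting complex Au5 carries dimethylphenylphosphine. The other partner of Au5 is the alkyne C2-C6, with the pyridone ring on C2 and a methyl group on C6. Arrows mark atoms through which ligands lend electrons to the metal, and neighbouring carbons with arrows are held side-on as one unit.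

A: The step is the attack of an ortho heteroatom on an aryl alkyne bound to gold. As the drawing has it, C6-O3 forms, and Au5-C6 breaks. This is a single step of the cycle, from a complex treated as already formed.

B: The new ring has five members: O3, C6, C2 and two carbons of the pyridone ring. O3 still carries H3 in the end structure. The system is a singly charged cation, taken without a counterion.

A: The forecaster was given the structures, the type of step, the method and a remark on the start, and no number. The forecaster saw O3 reaching for the far carbon C6 and forming a strained ring around a triple bond that first had to bend sharply. It counted the methyl group on C6 as a little help, and it took the phosphine for a fairly strong donor that activated the alkyne only moderately and added little hindrance. It rated O3 a weak nucleophile, with its electrons partly spread into the ring and its proton held by O4, yet it trusted the electron-rich pyridone and a strong hydrogen bond to O4 to carry the developing charge, and it settled on a moderate barrier. For the end it weighed the strong sigma bond from gold to C2 and the new aromatic ring against the acidic oxonium centre, and it let these almost cancel in a slightly uphill step. It placed the saddle point somewhat late, given the weak nucleophile and the uphill step, with the metal already slipped towards C2.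

B: OrbMol v2 aims to copy ωB97M-V/def2-TZVPD; a small network trained at that level on similar steps corrected its electronic energies. The electronic energies hold no zero-point energy. Gas-phase electronic energy is meant, counted from the first minimum. The path crosses a saddle point 14.2 kcal/mol above the start. The path began from a single initial conformer. On the barrier the forecaster gave 17.0 kcal/mol, which is 2.8 kcal/mol too high.

A: And the end of the path?

B: The step ends 11.2 kcal/mol above its start. The guess of 4.0 kcal/mol for the end minus the start lay 7.2 kcal/mol too low. That profile holds a barrier that comes to 3.0 kcal/mol for the way back. One barrier of the step, forward or back, lies near the error of the method.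

A: How far has O3 come on its way to C6?

B: C6-O3 is 1.80 Å at the transition state and 1.50 Å in the second minimum. The guess for C6-O3 at the saddle, 1.95 Å, ended up 0.15 Å too long.

A: What does the metal do meanwhile?

B: Au5-C6 passes from 2.30 Å through 2.93 Å at the saddle point to 3.04 Å. On Au5-C6 at the transition state the forecaster named 2.75 Å, which is 0.18 Å too short. Au5-C2 goes from 2.23 Å through 2.09 Å in the transition structure to 2.07 Å.

A: And the alkyne itself?

B: C2-C6 passes from 1.23 Å in the first minimum to 1.30 Å in the transition structure and to 1.33 Å in the second minimum. The angle Au5-C2-C6 reads 118° at the saddle point, against 77° in the first minimum and 125° in the second minimum.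

A: What about the phosphine?

B: In the first minimum Au5-P7 is 2.31 Å, at the saddle point 2.30 Å, in the second minimum 2.30 Å. The angle P7-Au5-C2 is 173° both at the transition state and in the second minimum.

A: Where does H3 go?

B: H3···O4 is 1.9 Å in the first minimum, 2.2 Å at the saddle point and 2.5 Å in the second minimum.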